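In the reactant of `COC(OC)[C@@H]1C[C@H:5]2[CH:4]=[N:8][C@:3]1(C)[N:2]=[N:7]2>>COC(OC)[C@@H]1C[CH:5]=[CH:4][N:8]=[C:3]1C.[N:7]#[N:2]`, C3 carries a methyl group and C5 a hydrogen. The ring carbon bonded to C3 bears the dimethoxymethyl group, and a methylene group links that carbon to C5.

The step drawn here, read from left to right, is a retro-Diels-Alder loss of dinitrogen from the bridged adduct of an azine and an alkene or allene.

What is the skeleton of the reactant? It is a bicycle with C3 and C5 as bridgeheads. Three bridges of two atoms each join them: N2 and N7, double-bonded to each other; C4 and N8, also double-bonded to each other; and the saturated pair of carbons that holds the dimethoxymethyl group.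

Which bonds break? C3-N2 and N7-C5 break. N2-N7 becomes the triple bond of the dinitrogen molecule.

What is new in the other product? C3-N8 rises to a double bond, C4-N8 drops to a single bond, and C5-C4 rises to a double bond. This product has one ring, of six atoms. C3 now bears a double bond to N8, and C5 a double bond to C4.

Measured from the reactant at its lowest located minimum, the two barriers share one level, B3LYP-D3(BJ)/def2-SVP in the gas phase, which also gave geometries and harmonic frequencies; in this class one molecule passes through the saddle point. No vibration is ever at rest; what all of them keep at absolute zero is the zero-point energy, and its change enters the barrier. On this step a correction of -1.8 kcal/mol links the electronic barrier, 7.4 kcal/mol, to the barrier with zero-point energy, 5.6 kcal/mol. Four in five corrections among 562 counted steps of this class fall between -2.0 kcal/mol and -1.7 kcal/mol; the median is -1.9 kcal/mol; the step told here lies inside that range. On a further step of the class take 1.9 kcal/mol off the electronic barrier and keep a margin of 0.2 kcal/mol: that held in at least four of five counted steps. What the median correction gives here, 5.5 kcal/mol, misses the computed 5.6 kcal/mol by 0.1 kcal/mol: inside the margin.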